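Two molecules meet here, and the same pair can close a ring in two ways. One is `Fc1ccc([C:7]#[N+:1][CH2-:5])cc1`: C5 is a methylene carbon drawn with a minus sign, joined to N1, which is drawn with a plus sign and is triple-bonded to C7, and C7 carries the fluorophenyl ring. The other is the alkyne `C[C:9]#[C:6]CC#N`: C9 bears a methyl group and C6 bears a cyanomethyl group. The cyano group of that chain is drawn unchanged on both sides. C5 and C7 are the atoms of the one molecule that take new bonds, C6 and C9 those of the other. The two alkyne carbons carry different groups, so two pairings exist, and they lead to different products.

Path 2 pairs C7 with C6 and C5 with C9: C7-C6 forms and C5-C9 forms, giving `C[C:9]1=[C:6](CC#N)[C:7](c2ccc(F)cc2)=[N:1][CH2:5]1`. Here the carbon with the cyanomethyl group is bonded to the carbon with the fluorophenyl ring, and the carbon with the methyl group is bonded to the methylene carbon. Path 1 pairs C7 with C9 and C5 with C6: C7-C9 forms and C5-C6 forms, giving `C[C:9]1=[C:6](CC#N)[CH2:5][N:1]=[C:7]1c1ccc(F)cc1`. Each product holds a five-membered ring with one nitrogen in it. C6-C9, drawn triple in the alkyne, is drawn double in each product, and C7-N1 likewise goes from triple to double.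

Several things are open, and to track them, by bond order is meant the Wiberg bond order in the IAO basis, by charge the IAO charge, at B3LYP-D3(BJ)/def2-SVP. How far has each new bond come at each transition state? Does one bond of a pair stand further along than the other? How high is each barrier, and can the two be told apart?

Path 2 comes up for inspection, with C7-C6 and C5-C9 as its pair. C7-C6 stands at 19% of its change in bond order at the transition state of path 2, and C5-C9 stands at 21% of its change in bond order. Has one of this pair come further? C5-C9 and C7-C6 are about equally far along at the transition state of path 2.

Path 1 is read the same way, with C7-C9 and C5-C6 as its pair. C7-C9 stands at 19% of its change in bond order at the transition state of path 1, and C5-C6 stands at 20% of its change in bond order. Does one of these two stand further along? C5-C6 and C7-C9 are about equally far along at the transition state of path 1.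

Where on the way from the two molecules to the ring do these saddle points stand? The transition state is early in both paths.

Now the barriers, for which both paths start from the same two molecules. The level is ωB97M-V/def2-TZVP//B3LYP-D3(BJ)/def2-SVP in the gas phase, the energies are given in electronic energy and a barrier is counted from the separated molecules, unless something else is named. In the calculation, the barrier in electronic energy above the separated molecules at ωB97M-V/def2-TZVP//B3LYP-D3(BJ)/def2-SVP in the gas phase on path 2, 8.7 kcal/mol, and that on path 1, 9.6 kcal/mol, are about the same. As a single gap, the barrier in electronic energy above the separated molecules at ωB97M-V/def2-TZVP//B3LYP-D3(BJ)/def2-SVP in the gas phase of path 1 and that of path 2 lie 0.9 kcal/mol apart, which counts as about the same. Can one path be named from this gap? Path 2 and path 1 lie too close to name a winner.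

Charges come next, atom by atom, starting with the two carbons of the fluorophenyl molecule that take new bonds. The two paths are about the same in the charge on C7 and the charge on C5, all at the transition state. The alkyne carbons remain to be set side by side. Path 2 shows C6 with a charge of -0.09 e at the transition state of path 2 and C9 with a charge of -0.06 e. Path 1 shows C6 with a charge of -0.11 e at the transition state of path 1 and C9 with a charge of -0.04 e.

What of the two rings themselves, once they are closed? The reaction energy in electronic energy between the separate, relaxed molecules of the two sides at ωB97M-V/def2-TZVP//B3LYP-D3(BJ)/def2-SVP in the gas phase on path 2, -95.6 kcal/mol, is lower than that on path 1, -94.2 kcal/mol.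

The same pair of saddle points also has barriers from the method behind the geometries, and the barrier in electronic energy above the separated molecules at B3LYP-D3(BJ)/def2-SVP in the gas phase on path 2, 5.4 kcal/mol, is lower than that on path 1, 6.6 kcal/mol.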